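Picture what the forecaster had on the desk: the drawn structures, the bonds that change, and the question. No geometry, no energy, no bond order from any calculation was there to lean on. You are in the same position for the next few minutes, so look at the molecule with me.

The reactant is `CO[CH:7]1[CH2:8][N:3](C)[CH2:4]1`, a ring of four atoms in which C7 carries a methoxy group and N3 carries a methyl group. The ring opens into two molecules, `CO[CH:7]=[CH2:4]` and `C[N:3]=[CH2:8]`. Which bonds go? C7-C8 breaks and N3-C4 breaks. What is left of the ring becomes two double bonds: C7-C4 rises to a double bond in one product, and C8-N3 rises to a double bond in the other.

How did the forecast run from there? The forecaster reasoned that the oxygen lone pair of the methoxy group could feed into C7 while C7-C8 stretches. It therefore expected C7-C8 to be the more stretched of the two breaking bonds at the saddle point. The forecaster thought that N3-C4 would be stretched less. For the barrier, the forecaster argued that both fragments should be stabilised and that opening the small ring should help. It also reasoned that two single bonds would have to be largely broken before the new double bonds pay anything back. As to the place of the saddle point on the path, the forecaster judged that the double bonds would be only partly made at such stretched lengths, and it expected a central transition state.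

Now to the calculation, and geometry comes before energy. The reacting atoms form a ring of four atoms at the saddle point, and the path has a single stage. How long is the carbon-carbon bond there? The path starts with a C7-C8 distance of 1.55 Å at the reactant end of the path, and the optimised saddle point has a C7-C8 distance of 1.97 Å at the transition state. On this length, the forecast of 2.28 Å for C7-C8 was 0.31 Å too long. And the bond to nitrogen? It starts from an N3-C4 distance of 1.47 Å at the reactant end of the path and stands at an N3-C4 distance of 2.00 Å at the transition state. The forecast of 2.02 Å for N3-C4 was 0.02 Å too long, which counts as a hit. But the guess that C7-C8 would be the more stretched of the two bonds does not hold: N3-C4 has lengthened more.

How far have the two bonds come electronically? A word on terms: by bond order is meant the Wiberg bond order in the IAO basis, by charge the IAO charge, at B3LYP-D3(BJ)/def2-SVP. In these terms C7-C8 has made 60% of its change in bond order at the transition state, and N3-C4 has made 70% of its change in bond order. Averaged, the two breaking bonds have made 65% of their change in bond order on average. Concerning the place of the saddle point, the blind forecast that the transition state would be central does not hold: the transition state is late.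

Only the height is left. You need the convention once: what follows is electronic energy at ωB97M-V/def2-TZVP on geometries from B3LYP-D3(BJ)/def2-SVP in the gas phase wherever nothing else is named, with each barrier counted from the minimum at the reactant end of the path. The climb to the saddle point comes out as a 90.1 kcal/mol barrier in electronic energy above the minimum at the reactant end of the path at ωB97M-V/def2-TZVP//B3LYP-D3(BJ)/def2-SVP in the gas phase. For that height, the blind forecast of 48.0 kcal/mol for the barrier in electronic energy above the minimum at the reactant end of the path at ωB97M-V/def2-TZVP//B3LYP-D3(BJ)/def2-SVP in the gas phase was 42.1 kcal/mol too low.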